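Notes to self on this step, read off `F/[CH:3]=[CH:1]/[CH:7]=[CH:6]/CCCC[CH:5]=[CH2:4]>>F[C@H:3]1[CH2:4][C@@H:5]2CCCC[C@H:6]2[CH:7]=[CH:1]1`: C6-C5 and C3-C4 have to form, and those are the two new bonds. Nothing in the drawing breaks outright. C1-C3 drops to a single bond, C6-C7 drops to a single bond and C5-C4 drops to a single bond, while C7-C1 rises to a double bond. The fluorine stays on C3. C4 is the terminal carbon of the alkene, and a chain of four methylene groups ties C5 to C6. The product as drawn holds two fused six-membered rings, and the one double bond left in it sits in the ring that carries the fluorine.

As drawn, from left to right, this step is an intramolecular Diels-Alder reaction.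

The saddle point and the minima on both sides were optimised at B3LYP-D3(BJ)/def2-SVP, and every other level here is a single point on those geometries. The ring fusion at that saddle point is trans. Open questions for later me: how high is the barrier at the geometry's own level, what does each other level do to it, and what reaction energy goes with each level?

Convention for these notes: unless something else is named, barriers are counted from the reactant at its lowest located minimum and given in electronic energy, in the gas phase, at B3LYP-D3(BJ)/def2-SVP. Shifts come before barriers, one level at a time. To begin, the basis set alone: in electronic energy in the gas phase, the change from B3LYP-D3(BJ)/def2-SVP to B3LYP-D3(BJ)/def2-TZVP//B3LYP-D3(BJ)/def2-SVP raises the barrier, counted from the reactant at its lowest located minimum, by 3.6 kcal/mol. Then a new functional on that basis set: in electronic energy in the gas phase, the change from B3LYP-D3(BJ)/def2-SVP to PBE0-D3(BJ)/def2-TZVP//B3LYP-D3(BJ)/def2-SVP raises the barrier, counted from the reactant at its lowest located minimum, by 1.1 kcal/mol. Back on the basis set of the geometry, with a further functional: in electronic energy in the gas phase, the change from B3LYP-D3(BJ)/def2-SVP to ωB97X-D/def2-SVP//B3LYP-D3(BJ)/def2-SVP raises the barrier, counted from the reactant at its lowest located minimum, by 3.6 kcal/mol. Last, a level that differs in both functional and basis set: in electronic energy in the gas phase, the change from B3LYP-D3(BJ)/def2-SVP to M06-2X/6-311+G(d,p)//B3LYP-D3(BJ)/def2-SVP raises the barrier, counted from the reactant at its lowest located minimum, by 3.7 kcal/mol.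

Now the barriers themselves, in that same order of levels. The calculation gives a barrier of 19.7 kcal/mol above the reactant at its lowest located minimum, in electronic energy at B3LYP-D3(BJ)/def2-SVP in the gas phase for the step. With the basis set changed, the saddle point has a barrier of 23.3 kcal/mol above the reactant at its lowest located minimum, in electronic energy at B3LYP-D3(BJ)/def2-TZVP//B3LYP-D3(BJ)/def2-SVP in the gas phase. The new functional on that basis set brings a barrier of 20.8 kcal/mol above the reactant at its lowest located minimum, in electronic energy at PBE0-D3(BJ)/def2-TZVP//B3LYP-D3(BJ)/def2-SVP in the gas phase. Back on the basis set of the geometry, the step shows a barrier of 23.3 kcal/mol above the reactant at its lowest located minimum, in electronic energy at ωB97X-D/def2-SVP//B3LYP-D3(BJ)/def2-SVP in the gas phase. The level that differs in both functional and basis set comes out with a barrier of 23.4 kcal/mol above the reactant at its lowest located minimum, in electronic energy at M06-2X/6-311+G(d,p)//B3LYP-D3(BJ)/def2-SVP in the gas phase.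

Now the reaction energies, again level by level. Going from the open chain to the two rings, the step has a -43.2 kcal/mol reaction energy between the reactant and the product, each at its lowest located minimum, in electronic energy at B3LYP-D3(BJ)/def2-SVP in the gas phase. With the basis set changed, there is a -37.0 kcal/mol reaction energy between the reactant and the product, each at its lowest located minimum, in electronic energy at B3LYP-D3(BJ)/def2-TZVP//B3LYP-D3(BJ)/def2-SVP in the gas phase. The new functional on that basis set brings a -47.8 kcal/mol reaction energy between the reactant and the product, each at its lowest located minimum, in electronic energy at PBE0-D3(BJ)/def2-TZVP//B3LYP-D3(BJ)/def2-SVP in the gas phase. Back on the basis set of the geometry, the step shows a -50.8 kcal/mol reaction energy between the reactant and the product, each at its lowest located minimum, in electronic energy at ωB97X-D/def2-SVP//B3LYP-D3(BJ)/def2-SVP in the gas phase. The level that differs in both functional and basis set comes out with a -45.7 kcal/mol reaction energy between the reactant and the product, each at its lowest located minimum, in electronic energy at M06-2X/6-311+G(d,p)//B3LYP-D3(BJ)/def2-SVP in the gas phase.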